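`COC(=O)[CH-:9][S@@+:4](C)[CH2:8][C:1](N(C)C)=[CH2:6]`

Before any number, take only what is drawn. C9 carries a formal negative charge and an ester group, and it is bonded to S4. S4 carries a formal positive charge, a methyl group and C8, a methylene joined to C1. C1 bears a dimethylamino group and is double-bonded to the methylene end C6. The full reaction reads `COC(=O)[CH-:9][S@@+:4](C)[CH2:8][C:1](N(C)C)=[CH2:6]>>COC(=O)[C@H:9]([CH2:6][C:1](N(C)C)=[CH2:8])[S:4]C`.

The step drawn here, read from left to right, is a [2,3]-sigmatropic rearrangement of an allylic sulfonium or ammonium ylide.

Which bonds have to change? C6-C9 forms and C8-S4 breaks. C1-C8 rises to a double bond and C6-C1 drops to a single bond.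

What could be said about the height of this step from the structures alone? The forecaster reasoned that the ester on C9 would spread the ylide charge and lower the reactant, and that this would raise the barrier. It thought the dimethylamino group would make C6 electron rich and resist the incoming carbanion. It also expected the same nitrogen lone pair to help by stabilising positive character developing at C1. The forecaster judged that the barrier would end somewhat above that of a plain stabilised sulfonium ylide.

The forecaster reasoned that charge separation would collapse into a neutral sulfide with a new carbon-carbon bond, which should make the step strongly downhill. Ester stabilisation of the reactant was thought to temper this, and the enamine would gain or lose no conjugation.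

Any number needs a convention first. What follows is electronic energy at ωB97M-V/def2-TZVP on geometries from B3LYP-D3(BJ)/def2-SVP in the gas phase, with each barrier counted from the reactant at its lowest located minimum, wherever nothing else is named.

How high is the climb, then? The calculation finds a 21.5 kcal/mol barrier in electronic energy above the reactant at its lowest located minimum at ωB97M-V/def2-TZVP//B3LYP-D3(BJ)/def2-SVP in the gas phase.

The blind forecast of 18.0 kcal/mol for the barrier in electronic energy above the reactant at its lowest located minimum at ωB97M-V/def2-TZVP//B3LYP-D3(BJ)/def2-SVP in the gas phase lies 3.5 kcal/mol under the calculated value.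

From where else can the count begin? The path has a minimum at its own reactant end, and counting from there yields a 21.1 kcal/mol barrier in electronic energy above the minimum at the reactant end of the path at ωB97M-V/def2-TZVP//B3LYP-D3(BJ)/def2-SVP in the gas phase.

What happens to the number when the geometries stay and the level of theory is exchanged? With the saddle point and the minima on both sides kept as optimised at B3LYP-D3(BJ)/def2-SVP, the barrier in electronic energy above the reactant at its lowest located minimum in the gas phase comes to 12.0 kcal/mol at B3LYP-D3(BJ)/def2-SVP, 12.6 kcal/mol at B3LYP/6-31G(d), 11.9 kcal/mol at B3LYP-D3(BJ)/6-31G(d), 19.1 kcal/mol at ωB97X-D/6-311+G(d,p) and 21.5 kcal/mol at ωB97M-V/def2-TZVP.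

How far does each alternative sit from the level that produced the geometries? For the first alternative, going from B3LYP-D3(BJ)/def2-SVP to B3LYP/6-31G(d)//B3LYP-D3(BJ)/def2-SVP, in electronic energy in the gas phase, moves the barrier, counted from the reactant at its lowest located minimum, by 0.6 kcal/mol: the two values count as about the same. The next comparison reads in the same form: going from B3LYP-D3(BJ)/def2-SVP to B3LYP-D3(BJ)/6-31G(d)//B3LYP-D3(BJ)/def2-SVP, in electronic energy in the gas phase, moves the barrier, counted from the reactant at its lowest located minimum, by 0.1 kcal/mol: the two values count as about the same. A third comparison puts the same question to another functional: going from B3LYP-D3(BJ)/def2-SVP to ωB97X-D/6-311+G(d,p)//B3LYP-D3(BJ)/def2-SVP, in electronic energy in the gas phase, raises the barrier, counted from the reactant at its lowest located minimum, by 7.1 kcal/mol.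

Where does the step lead? The path shows a reaction energy that comes to -34.5 kcal/mol in electronic energy between the minima at the two ends of the path at ωB97M-V/def2-TZVP//B3LYP-D3(BJ)/def2-SVP in the gas phase. The geometry's own level gives a reaction energy that comes to -36.9 kcal/mol in electronic energy between the minima at the two ends of the path at B3LYP-D3(BJ)/def2-SVP in the gas phase. Beside these stands a reaction energy that comes to -34.8 kcal/mol in electronic energy between the reactant and the product, each at its lowest located minimum at ωB97M-V/def2-TZVP//B3LYP-D3(BJ)/def2-SVP in the gas phase.

The blind forecast of -28.0 kcal/mol for the reaction energy in electronic energy between the reactant and the product, each at its lowest located minimum at ωB97M-V/def2-TZVP//B3LYP-D3(BJ)/def2-SVP in the gas phase lies 6.8 kcal/mol over the calculated value.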